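Let me start from what is drawn. The diene is `C/[CH:8]=[CH:7]/[CH:5]=[CH2:1]`. A methyl group sits on C8. C1, at the other terminus, is a bare methylene end. C7 and C5 stand between them. The aldehyde is `Clc1ccccc1[CH:6]=[O:2]`. Its carbon C6 carries one hydrogen and a benzene ring, and that ring has a chlorine on the carbon next to the point of attachment. O2 is the carbonyl oxygen.

Now I ask what must join what. The diene has two ends and the carbonyl has two ends. That gives two ways to connect them. One way is this: `C/[CH:8]=[CH:7]/[CH:5]=[CH2:1].Clc1ccccc1[CH:6]=[O:2]>>C[C@H:8]1[CH:7]=[CH:5][CH2:1][O:2][C@@H:6]1c1ccccc1Cl`. In this ortho connection, C8-C6 forms and C1-O2 forms. The other way is this: `C/[CH:8]=[CH:7]/[CH:5]=[CH2:1].Clc1ccccc1[CH:6]=[O:2]>>C[C@@H:8]1[CH:7]=[CH:5][CH2:1][C@@H:6](c2ccccc2Cl)[O:2]1`. In this meta connection, C1-C6 forms and C8-O2 forms. Either way a six-membered ring results, with one oxygen in it. C6-O2 drops to a single bond. C8-C7 and C5-C1 drop to single bonds, and C7-C5 rises to a double bond.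

Each connection goes under two names, exo and endo. The bonds are the same within each pair. The ortho products are `C[C@H]1C=CCO[C@@H]1c1ccccc1Cl` for exo and `C[C@@H]1C=CCO[C@@H]1c1ccccc1Cl` for endo. The meta products are `C[C@@H]1C=CC[C@@H](c2ccccc2Cl)O1` for exo and `C[C@@H]1C=CC[C@H](c2ccccc2Cl)O1` for endo. So I have four paths: exo ortho, exo meta, endo ortho, endo meta.

From the structures alone, what should come of this fork? The forecaster reasoned that the methyl group on C8 would enrich the diene and concentrate its reactivity at C1. It reasoned that C6 would be the electrophilic end of the carbonyl and that C1 would bond to it. The forecaster expected that O2 would close onto C8, and that both meta paths would lie below both ortho paths. The ortho paths should also bring two substituted carbons, C8 and C6, close to each other. The forecaster argued that endo would gain a weak attraction from the aryl ring over the diene in each pair. It judged that the barriers would rise from endo meta through exo meta and endo ortho to exo ortho.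

One convention comes in here: unless the sentence names something else, read every energy as electronic energy at ωB97M-V/def2-TZVP on geometries from B3LYP-D3(BJ)/def2-SVP in the gas phase and every barrier as measured from the separated molecules. Now the four barriers. The blind forecast that the barriers would rise in the order the endo meta path, the exo meta path, the endo ortho path and the exo ortho path holds: in rising order of the barrier in electronic energy above the separated molecules at ωB97M-V/def2-TZVP//B3LYP-D3(BJ)/def2-SVP in the gas phase: the endo meta path, 19.9 kcal/mol; the exo meta path, 22.0 kcal/mol; the endo ortho path, 25.2 kcal/mol; the exo ortho path, 26.7 kcal/mol.

Next I go to the transition states. In each of the four, the reacting atoms form a ring of six atoms. The bond orders are of Wiberg's kind, in the IAO basis and the charges are IAO charges, at B3LYP-D3(BJ)/def2-SVP. The transition state is central in all four paths.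

I take the paths one at a time and watch the two new bonds. Exo ortho comes up now. C8-C6 has made 42% of its change in bond order at the transition state of the exo ortho path, and C1-O2 has made 46% of its change in bond order. C1-O2 and C8-C6 are about equally far along at the transition state of the exo ortho path.

Exo meta has the other pair of new bonds. C1-C6 has made 46% of its change in bond order at the transition state of the exo meta path, and C8-O2 has made 39% of its change in bond order.

Endo ortho shares its bonds with exo ortho. C8-C6 has made 42% of its change in bond order at the transition state of the endo ortho path, and C1-O2 has made 46% of its change in bond order. At the transition state of the endo ortho path, C1-O2 and C8-C6 are about equally far along.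

Endo meta remains. C1-C6 has made 48% of its change in bond order at the transition state of the endo meta path, and C8-O2 has made 40% of its change in bond order.

Back to the energies. I set the two meta names against each other. The endo meta path is favoured over the exo meta path, of the paths computed, and the barrier in electronic energy above the separated molecules at ωB97M-V/def2-TZVP//B3LYP-D3(BJ)/def2-SVP in the gas phase of the endo meta path lies 2.1 kcal/mol below that of the exo meta path. Across the two connections, the barrier in electronic energy above the separated molecules at ωB97M-V/def2-TZVP//B3LYP-D3(BJ)/def2-SVP in the gas phase of the endo meta path lies 5.3 kcal/mol below that of the endo ortho path. The series spans a range of 6.8 kcal/mol between the lowest and the highest value of the barrier in electronic energy above the separated molecules at ωB97M-V/def2-TZVP//B3LYP-D3(BJ)/def2-SVP in the gas phase in the series.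

Now the other side of each path, the products. In rising order of the reaction energy in electronic energy between the separate, relaxed molecules of the two sides at ωB97M-V/def2-TZVP//B3LYP-D3(BJ)/def2-SVP in the gas phase: the endo meta path, -27.8 kcal/mol, and the exo meta path, -26.8 kcal/mol, about the same; the endo ortho path, -25.3 kcal/mol, and the exo ortho path, -24.7 kcal/mol, about the same. Does the reaction energy go along with the barrier here?

Among the four paths, in every pair that differs in both, the lower barrier in electronic energy above the separated molecules at ωB97M-V/def2-TZVP//B3LYP-D3(BJ)/def2-SVP in the gas phase goes with the lower reaction energy between the separate, relaxed molecules of the two sides; in two further pairs the barrier differs though the reaction energy does not.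

Now the charges at the transition state. Take C1 in the two exo paths: I read -0.11 e on C1 at the transition state of the exo ortho path, beside -0.29 e on C1 at the transition state of the exo meta path. In the two endo paths I read -0.11 e on C1 at the transition state of the endo ortho path, beside -0.29 e on C1 at the transition state of the endo meta path. Then C8 in the exo paths: I read -0.12 e on C8 at the transition state of the exo ortho path, beside 0.05 e on C8 at the transition state of the exo meta path. Then O2. In rising order of the charge on O2 at the transition state: the endo meta path, -0.46 e, and the exo meta path, -0.46 e, about the same; the endo ortho path, -0.42 e, and the exo ortho path, -0.42 e, about the same. Does the charge on O2 go along with the barrier?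

Among the four paths, in every pair that differs in both, the lower barrier in electronic energy above the separated molecules at ωB97M-V/def2-TZVP//B3LYP-D3(BJ)/def2-SVP in the gas phase goes with the more negative charge on O2 at the transition state; in two further pairs the barrier differs though that charge does not.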